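The structures come first, and nothing else may be assumed yet: `CC(C)(c1ccccc1F)[CH:5]=[O+:3][BH3-:4]>>CC(C)(c1ccccc1F)[CH2:5][O:3][BH2:4]`. C5 bears one hydrogen and a quaternary carbon, and that carbon holds two methyl groups and an ortho-fluorophenyl ring. O3 is double-bonded to C5 and carries a formal positive charge. B4 is bonded to O3 and carries a formal negative charge and three hydrogens, H4 among them. What has to change? The B4-H4 bond breaks, the H4-C5 bond forms, and C5-O3 drops to a single bond.

The step drawn here, read from left to right, is a hydride shift from boron to carbon in the Lewis adduct of a borane and a carbonyl compound.

What might one guess from the drawing alone? The forecaster reasoned that the positive oxygen made C5 strongly electrophilic. It reasoned that H4 was already held close to that carbon. The forecaster judged the fluorine too remote to matter much. It expected the quaternary neighbour to get in the way of H4 somewhat. The forecaster concluded that the shift should be easy. The forecaster also expected a strongly negative reaction energy. It reasoned that a charge-separated complex with a weak dative bond would give a neutral molecule with a strong boron-oxygen single bond and a new carbon-hydrogen bond. That gain should come at the cost of a boron-hydrogen bond and the pi part of the carbon-oxygen bond.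

A number means nothing until its terms are fixed: the level is ωB97M-V/def2-TZVP//B3LYP-D3(BJ)/def2-SVP in the gas phase and the energies are given in electronic energy, unless something else is named; a barrier is counted from the reactant at its lowest located minimum. How high is the step, then? The calculation gives a barrier of 13.3 kcal/mol in electronic energy above the reactant at its lowest located minimum at ωB97M-V/def2-TZVP//B3LYP-D3(BJ)/def2-SVP in the gas phase. The blind forecast of 9.0 kcal/mol for the barrier in electronic energy above the reactant at its lowest located minimum at ωB97M-V/def2-TZVP//B3LYP-D3(BJ)/def2-SVP in the gas phase was 4.3 kcal/mol too low.

But is that the only figure for this saddle point? The next question concerns the zero-point energy, and here the computed value is a barrier of 12.4 kcal/mol in electronic energy with zero-point energy above the reactant at its lowest located minimum at ωB97M-V/def2-TZVP//B3LYP-D3(BJ)/def2-SVP in the gas phase. Going from electronic energy to electronic energy with zero-point energy at B3LYP-D3(BJ)/def2-SVP in the gas phase moves the barrier, counted from the reactant at its lowest located minimum, by 0.9 kcal/mol, which counts as about the same.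

What does the enthalpy of activation ask? It is the heat content of the saddle point minus that of the reactant, with zero-point and thermal energy included. Going from electronic energy to enthalpy at B3LYP-D3(BJ)/def2-SVP in the gas phase lowers the barrier, counted from the reactant at its lowest located minimum, by 1.2 kcal/mol. Its value stands as a barrier of 12.1 kcal/mol in enthalpy above the reactant at its lowest located minimum at ωB97M-V/def2-TZVP//B3LYP-D3(BJ)/def2-SVP in the gas phase.

And the free energy? The calculation has a barrier of 12.7 kcal/mol in free energy (harmonic, 1 atm) above the reactant at its lowest located minimum at ωB97M-V/def2-TZVP//B3LYP-D3(BJ)/def2-SVP in the gas phase. Going from electronic energy to free energy (harmonic, 1 atm) at B3LYP-D3(BJ)/def2-SVP in the gas phase moves the barrier, counted from the reactant at its lowest located minimum, by 0.6 kcal/mol, which counts as about the same. A separate treatment of the low modes brings a barrier of 12.8 kcal/mol in free energy (low modes after Grimme, 1 atm) above the reactant at its lowest located minimum at ωB97M-V/def2-TZVP//B3LYP-D3(BJ)/def2-SVP in the gas phase. What remains is the standard state, where the harmonic treatment comes to a barrier of 12.7 kcal/mol in free energy (harmonic, 1 M) above the reactant at its lowest located minimum at ωB97M-V/def2-TZVP//B3LYP-D3(BJ)/def2-SVP in the gas phase, and the low-mode treatment to a barrier of 12.8 kcal/mol in free energy (low modes after Grimme, 1 M) above the reactant at its lowest located minimum at ωB97M-V/def2-TZVP//B3LYP-D3(BJ)/def2-SVP in the gas phase.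

Where does the step lead? The path ends on a -37.5 kcal/mol reaction energy in electronic energy between the minima at the two ends of the path at B3LYP-D3(BJ)/def2-SVP in the gas phase. The calculation also reports a -38.5 kcal/mol reaction energy in electronic energy between the minima at the two ends of the path at ωB97M-V/def2-TZVP//B3LYP-D3(BJ)/def2-SVP in the gas phase. The final figure is a -39.6 kcal/mol reaction energy in electronic energy between the separate, relaxed molecules of the two sides at ωB97M-V/def2-TZVP//B3LYP-D3(BJ)/def2-SVP in the gas phase. The blind forecast of -38.0 kcal/mol for the reaction energy in electronic energy between the separate, relaxed molecules of the two sides at ωB97M-V/def2-TZVP//B3LYP-D3(BJ)/def2-SVP in the gas phase was 1.6 kcal/mol too high, which counts as a hit.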